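`C[C@@:3](N)([CH:7]=O)[C:6](O)=[O:4]`

Four different groups sit on the stereogenic carbon C3 of the reactant: a methyl group, an amino group, a formyl group attached through C7 and a carboxylic acid group attached through C6. The reaction as drawn is `C[C@@:3](N)([CH:7]=O)[C:6](O)=[O:4]>>C/[C:3](N)=[C:6](/O)[O:4][CH:7]=O`. What is called its class here: steps of two public data sets, computed anew, whose bonds form, break and change in order between the same elements and in the same pattern as this one's.

The reacting atoms are C3, C7, C6 and O4. C7 is the aldehyde carbon: it bears one hydrogen and a doubly bonded oxygen, and its remaining bond goes to C3. C6 bears a hydroxyl group and the doubly bonded O4, and its remaining bond also goes to C3. O4 is bonded to C6 alone. Along the path through C6 and C3, O4 stands three bonds from C7. Neither species carries a formal charge. The methyl, amino and hydroxyl groups stay on their atoms, and no hydrogen changes its atom in this step. The C3-C7 bond breaks and the C7-O4 bond forms, which carries the formyl group from carbon to oxygen. The C3-C6 bond rises to a double bond, and the C6-O4 bond drops to a single bond. At the saddle point the reacting atoms C3, C7, O4 and C6 form a ring of four atoms. The product is a formate ester with O4 as its ester oxygen. Its C3 has three neighbours, the methyl group, the amino group and C6, and is no longer a stereocentre, while C6 bears the hydroxyl group and O4.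

Geometries from B3LYP-D3(BJ)/def2-SVP; on them electronic energies in the gas phase, barriers from the minimum at the reactant end of the path. This step's barrier is 57.9 kcal/mol at B3LYP/def2-SVP and 58.4 kcal/mol at B3LYP-D3(BJ)/def2-SVP: it moves by +0.5 kcal/mol. The class's own record, 241 steps computed alike: a median move of +0.3 kcal/mol, eight of ten from -0.4 kcal/mol to +0.7 kcal/mol: this step lies inside that span. A small median move, +0.3 kcal/mol: what counts on a next step of this class computed alike is the allowance, 0.7 kcal/mol around the barrier at B3LYP/def2-SVP with the median added: it held in eight of ten or more of these steps. On this step itself 57.9 kcal/mol with the median added gives 58.2 kcal/mol, 0.2 kcal/mol from the 58.4 kcal/mol at B3LYP-D3(BJ)/def2-SVP: within that allowance; without the median added the miss is 0.5 kcal/mol; this step is one of the 241 steps counted.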